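Let us put the reactant on the board, `F/[CH:8]=[CH:2]/[O:1][CH2:7][CH:9]=[CH2:3]`, and read what sits where. O1 is the hinge of the molecule. On one side it carries C2, which is doubly bonded to C8, and C8 bears the fluorine and one hydrogen. On the other side O1 carries the methylene C7, which is joined to C9, and C9 is doubly bonded to the terminal methylene C3. So we have an allyl group and a fluorinated vinyl group sharing one oxygen.

Now the product, `F[C@H:8]([CH2:3][CH:9]=[CH2:7])[CH:2]=[O:1]`. C8 still holds its fluorine, but it has become a stereocentre with four different neighbours, and C2 is now the carbon of an aldehyde. Going round the six atoms: C8-C3 forms, O1-C7 breaks, C2-O1 rises to a double bond, C7-C9 rises to a double bond, C8-C2 drops to a single bond, and C9-C3 drops to a single bond. In the calculation the reacting atoms form a ring of six atoms at the saddle point, and its shape is a chair.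

What do we want to know? How does the carbon-oxygen bond stand against the new carbon-carbon bond as we walk along the path? Where on that walk does the transition state lie? How high is it?

Two conventions go in the corner of the board. For what we read off the bonds, bond orders are Wiberg bond orders in the IAO basis and charges are IAO charges. For the heights, unless something else is named, an energy here is an electronic energy at B3LYP-D3(BJ)/def2-SVP in the gas phase, and a barrier is counted from the minimum at the reactant end of the path.

We start at the reactant end and look at the gap between the fluorinated carbon and the terminal methylene, and at the ether bond opposite it in the ring: 4% into the stretch of the path in which the bonds change, the electronic energy at B3LYP-D3(BJ)/def2-SVP in the gas phase stands at 10.7 kcal/mol above the minimum at the reactant end of the path; C8-C3 is 2.66 Å long (bond order 0.05), O1-C7 is 1.48 Å long (0.88).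

The next thing to ask about is the progress of each of these two bonds on its own. For the bond that goes, O1-C7 is half changed at 39% of the stretch of the path in which the bonds change. For the bond that comes, C8-C3 is half changed at 56% of that stretch.

Where does the top of the path fall on this scale? We find that the transition state comes at 41% of that stretch, and judged by how far the bond changes have come, the transition state is central. Comparing the two bonds at that very spot, at the transition state, C8-C3 is less advanced than O1-C7. As for the overall course, along the path the bonds change in one stage.

Now we walk on past the top, toward the aldehyde, and look at the same two distances again: 74% into the stretch of the path in which the bonds change, the electronic energy at B3LYP-D3(BJ)/def2-SVP in the gas phase stands at 10.4 kcal/mol above the minimum at the reactant end of the path; C8-C3 is 1.96 Å long (bond order 0.70), O1-C7 is 2.24 Å long (0.11).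

That leaves the height of the saddle point itself. The path we have followed has a barrier in electronic energy above the minimum at the reactant end of the path at B3LYP-D3(BJ)/def2-SVP in the gas phase that comes to 22.8 kcal/mol. On the same geometries, the second method yields a barrier in electronic energy above the minimum at the reactant end of the path at ωB97M-V/def2-TZVP//B3LYP-D3(BJ)/def2-SVP in the gas phase that comes to 28.2 kcal/mol.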